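The forecaster could see the drawn structures, the bonds that change, the level and the medium, but it could see no computed number. The reaction as drawn is `C/[C:4]([CH3:8])=[CH:1]/[CH:3]=[N:2]/c1ccc(Br)cc1>>C[C:4](=[CH2:8])/[CH:1]=[CH:3]\[NH:2]c1ccc(Br)cc1`. C4 carries two methyl groups, and C8 is the carbon of one of them. C8 also carries the hydrogen H8. The five atoms C8, C4, C1, C3 and N2 form an open chain, and N2 bears the para-bromophenyl group. Between the two sides of the reaction, the bond H8-C8 breaks and the new bond H8-N2 forms. In the drawing, C4-C1 drops to a single bond and C8-C4 rises to a double bond. C3-N2 drops to a single bond and C1-C3 rises to a double bond. As drawn, from left to right, this step is a [1,5] sigmatropic shift of hydrogen from a methyl group, cis to the imine carbon and facing the lone pair of nitrogen, to the nitrogen of a 1-azadiene, giving a dienamine.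

The forecaster reasoned that the cost of the step would lie in the passage of H8 between the two chain ends while the pi system reorganizes. It expected H8 to be shared by carbon and nitrogen at one transition state. The forecaster reasoned that the lone pair and electronegativity of nitrogen should stabilize the forming bond to H8. The para-bromophenyl group was expected to be a weak perturbation. The forecaster judged the imine and the dienamine to be close in energy, so the transition state should be central. The forecaster assumed a nitrogen-hydrogen bond to be shorter at equilibrium than a carbon-hydrogen bond, so the forming bond should be the shorter of the two.

The optimised saddle point has a single imaginary frequency of 1812i cm-1. The path has a single stage. Of the stretching of the two forming and breaking bonds in the imaginary mode, H8-N2 makes up 52%. The reactant has an H8-C8 distance of 1.10 Å at the reactant end of the path, and the transition state has an H8-C8 distance of 1.40 Å at the transition state. For that bond, the forecast of 1.38 Å for H8-C8 came out 0.02 Å too short, which counts as a hit. On the nitrogen side, the saddle point shows an H8-N2 distance of 1.32 Å. The forecast of 1.32 Å for H8-N2 came out exactly right, which counts as a hit. The product has an H8-N2 distance of 1.02 Å at the product end of the path.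

Turning to the bonding, charges are IAO charges and bond orders are Wiberg bond orders in the IAO basis, at B3LYP-D3(BJ)/def2-SVP. The saddle point carries an H8-N2 bond order of 0.44 at the transition state and an H8-C8 bond order of 0.44. Along the chain, that structure has a C8-C4 bond order of 1.33, a C4-C1 bond order of 1.42 and a C1-C3 bond order of 1.37. The imine end of the chain has a C3-N2 bond order of 1.47. H8-N2 has made 50% of its change in bond order, and H8-C8 has made 53% of its change in bond order. On average the two forming and breaking bonds stand at 52% of their change in bond order. The blind forecast that the transition state would be central holds: this is a central transition state. The migrating atom has a charge of 0.16 e on H8 at the reactant end of the path and a charge of 0.22 e on H8 at the transition state. The carbon it leaves has a charge of -0.39 e on C8 at the reactant end of the path and a charge of -0.46 e on C8 at the transition state. The nitrogen that receives it has a charge of -0.28 e on N2 at the reactant end of the path and a charge of -0.25 e on N2 at the transition state.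

Energies come next: the level is ωB97M-V/def2-TZVP//B3LYP-D3(BJ)/def2-SVP in the gas phase, the energies are given in electronic energy and a barrier is counted from the minimum at the reactant end of the path, unless something else is named. The overall step comes with a reaction energy of 2.5 kcal/mol between the minima at the two ends of the path, in electronic energy at ωB97M-V/def2-TZVP//B3LYP-D3(BJ)/def2-SVP in the gas phase. At B3LYP-D3(BJ)/def2-SVP, in electronic energy, the SMD (solvation model based on density) continuum model of toluene in place of the gas phase moves the barrier, counted from the reactant at its lowest located minimum, by 0.2 kcal/mol: the two values count as about the same. At B3LYP-D3(BJ)/def2-SVP, in electronic energy, the SMD (solvation model based on density) continuum model of acetonitrile in place of the gas phase moves the barrier, counted from the reactant at its lowest located minimum, by 0.3 kcal/mol: the two values count as about the same. On the height of the barrier, keeping the structures of the saddle point and of the minima on both sides as B3LYP-D3(BJ)/def2-SVP gave them, the barrier in electronic energy above the minimum at the reactant end of the path in the gas phase is 25.3 kcal/mol at B3LYP-D3(BJ)/def2-SVP, 29.8 kcal/mol at B3LYP/6-31G(d), 29.2 kcal/mol at B3LYP-D3(BJ)/6-31G(d), 28.4 kcal/mol at ωB97X-D/def2-TZVP and 29.1 kcal/mol at ωB97M-V/def2-TZVP. The blind forecast of 34.0 kcal/mol for the barrier in electronic energy above the minimum at the reactant end of the path at ωB97M-V/def2-TZVP//B3LYP-D3(BJ)/def2-SVP in the gas phase came out 4.9 kcal/mol too high.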